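`Cl[C:4]([CH:6]=[CH2:3])=[CH2:9].O=C[C:5](Br)=[CH2:7]`

Two new bonds have to be made here: C3-C7 forms and C9-C5 forms, and these two links join two separate molecules into one ring. Nothing has to be cut apart, since the sigma framework of each partner stays whole as drawn. The rest of the change is a shift of double bonds: C3-C6 drops to a single bond, C4-C9 drops to a single bond, C7-C5 drops to a single bond, and C6-C4 rises to a double bond. The whole change as drawn is `Cl[C:4]([CH:6]=[CH2:3])=[CH2:9].O=C[C:5](Br)=[CH2:7]>>O=C[C@:5]1(Br)[CH2:9][C:4](Cl)=[CH:6][CH2:3][CH2:7]1`.

The diene is `C=CC(=C)Cl`, labelled `Cl[C:4]([CH:6]=[CH2:3])=[CH2:9]`. Its four-carbon chain runs C9, C4, C6, C3. C9 and C3 are its two methylene ends, C6 carries one hydrogen, and C4 carries the chlorine, so the chlorine sits on an inner carbon of the diene, right next to the end C9.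

The partner is `C=C(Br)C=O`, labelled `O=C[C:5](Br)=[CH2:7]`. It is a small alkene with a methylene end, C7, and a fully substituted carbon, C5, which carries the bromine and the aldehyde group. The aldehyde carbon is attached directly to C5, and its carbon-oxygen double bond stays as drawn on both sides of the arrow.

The product is `O=C[C@@]1(Br)CCC=C(Cl)C1`, labelled `O=C[C@:5]1(Br)[CH2:9][C:4](Cl)=[CH:6][CH2:3][CH2:7]1`. Its ring has six carbons, in the order C5, C9, C4, C6, C3, C7. The chlorine stays on C4, which is now a ring carbon of the one remaining carbon-carbon double bond. The bromine and the aldehyde group both stay on C5, now a stereocentre of the ring, and the methylene C9 stands between C5 and C4. The methylenes C3 and C7 are neighbours on the far side of the ring.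

At the transition state the reacting atoms form a ring of six atoms, on the endo path, with the diene s-cis.

43 reactions that we have computed ourselves make up a card of this reaction's class: each, as drawn, a Diels-Alder reaction, each with a path that joins its two ends; all of them are computed here along the path that puts the dienophile's carbonyl, cyano or nitro group endo (under the diene, towards its two inner carbons) and places the carbon that bears it 1,3 to the diene's substituted carbon on the new ring, and pair a 2-substituted open-chain diene with a 1,1-disubstituted alkene. The level is ωB97M-V/def2-TZVP//B3LYP-D3(BJ)/def2-SVP in the gas phase, the energies are electronic, and a barrier counts from the separated molecules. From 14.4 kcal/mol to 19.2 kcal/mol run the middle eight tenths of the card's barriers; the median of all is 16.9 kcal/mol. How far such an estimate carries, the members show: left out in turn and given the median of the others, they are missed by 1.6 kcal/mol on the mean; for 63% of them the estimate lies within two kcal/mol. This reaction's own estimate, made without it, is 17.0 kcal/mol. The barrier from the calculation itself is 16.6 kcal/mol. Against the card's middle eight tenths this barrier lies inside the span. The estimate missed by 0.4 kcal/mol, too high; that is smaller than the card's mean error of 1.6 kcal/mol. At the saddle point, for C3-C7 the card's middle eight tenths run from 1.98 Å to 2.11 Å, the card's estimate is 2.04 Å, the calculated length 2.02 Å; for C9-C5 the card's middle eight tenths run from 2.44 Å to 2.68 Å, the card's estimate is 2.54 Å, the calculated length 2.64 Å. By how far its bonds have changed, this is an early transition state.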